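`Fc1cc(F)cc([C:9]2=[CH:8][C@@H:3]3O[C@H:7]2[CH:5]=[CH:2]3)c1>>Fc1cc(F)cc([C:9]#[CH:8])c1.o1[cH:3][cH:2][cH:5][cH:7]1`

`COc1ccc([C:9]2=[CH:8][C@H:3]3O[C@@H:7]2[CH:5]=[CH:2]3)cc1>>COc1ccc([C:9]#[CH:8])cc1.o1[cH:3][cH:2][cH:5][cH:7]1`

The two reactions shown share their class: either one, taken from left to right as drawn, is a retro-Diels-Alder loss of an alkyne from a 7-oxanorbornadiene to a furan.

The 3,5-difluorophenyl member and the 4-methoxyphenyl member differ in a single group, the aryl group on C9: a phenyl ring with fluorine at both positions meta to C9 in the one, a phenyl ring with a methoxy group para to C9 in the other. On the left-hand side of each reaction stands one molecule, a bicycle built on a six-carbon ring, C9, C8, C3, C2, C5 and C7 in sequence, with an oxygen atom bridging C3 and C7; C9-C8 and C2-C5 are its double bonds. On the right-hand side stand two molecules: an aryl alkyne made of C9 and C8, and furan, whose five-membered ring holds the oxygen atom with C3, C2, C5 and C7. C3-C8 breaks and C7-C9 breaks, which separates the two molecules. C9-C8 rises to a triple bond. C3-C2 and C5-C7 each rise to a double bond, and C2-C5 drops to a single bond, with the furan ring drawn in its Kekulé form. The aryl group is attached to C9 on each side, on an atom whose bonds change; on the right it stands at one end of the alkyne, and C8, the other end, carries hydrogen. The fluorine atoms and the methoxy group lie further off, on the ring of that group, and furan carries neither.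

For both members the reaction energy is taken between the separate, relaxed molecules of the two sides, right-hand side less left-hand side; neither the kind of energy nor the medium changes: each number is an electronic reaction energy in the gas phase; the four numbers rest on the structures optimised at B3LYP-D3(BJ)/def2-SVP; lower means further towards the negative; at 1.0 kcal/mol or less apart, two reaction energies are too close to call.

At B3LYP-D3(BJ)/def2-SVP the 3,5-difluorophenyl member shows a reaction energy of 13.0 kcal/mol, the 4-methoxyphenyl member one of 11.8 kcal/mol; the 4-methoxyphenyl member's reaction energy is the lower of the two, by 1.2 kcal/mol.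

The 3,5-difluorophenyl member's reaction energy at ωB97M-V/def2-TZVP amounts to 14.9 kcal/mol, the 4-methoxyphenyl member's to 13.6 kcal/mol, so that the 4-methoxyphenyl member lies 1.3 kcal/mol lower.

The difference, the 4-methoxyphenyl member's reaction energy less the 3,5-difluorophenyl member's, is what a formal exchange would cost or give: the 4-methoxyphenyl member's reaction forwards together with the 3,5-difluorophenyl member's backwards.

Putting ωB97M-V/def2-TZVP in place of B3LYP-D3(BJ)/def2-SVP shifts the 3,5-difluorophenyl member's reaction energy by +1.9 kcal/mol and the 4-methoxyphenyl member's by +1.8 kcal/mol; that takes the difference from -1.2 kcal/mol to -1.3 kcal/mol: a change of 0.1 kcal/mol.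

For 202 pairs from 157 reactions of the class, the median sizes are 1.8 kcal/mol for the shift of a reaction energy and 0.4 kcal/mol for the change of a difference; in eight pairs out of ten the change stays at 1.2 kcal/mol or less; a lower member is named at B3LYP-D3(BJ)/def2-SVP in 108 pairs; at ωB97M-V/def2-TZVP that member stays lower in 98, gives way in none, and the call is too close in 10; this pair is part of that count.

If the pair is a new one of this class, take the difference as it stands at B3LYP-D3(BJ)/def2-SVP and use that value at ωB97M-V/def2-TZVP: eight pairs out of ten stay within 1.2 kcal/mol; the lower member stays the lower in 98 of 108 pairs that can be ranked; one reaction energy alone shifts by 1.8 kcal/mol in the median, at least double the 0.4 kcal/mol of a difference; the accuracy of either level is not what these counts test.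

Carried over unchanged, this pair's difference would be off by 0.1 kcal/mol, within the 1.2 kcal/mol allowed; the 4-methoxyphenyl member stays the lower member, at B3LYP-D3(BJ)/def2-SVP and at ωB97M-V/def2-TZVP.

How often such an estimate holds was counted on some computed cases of the class; for further cases it may hold less often.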